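`C[C:2](=[O:5])[N:9](C)[Si:1](C)(C)C`

Si1-O5 has to be made and Si1-N9 has to be broken in `C[C:2](=[O:5])[N:9](C)[Si:1](C)(C)C>>C/[C:2]([O:5][Si:1](C)(C)C)=[N:9]\C`. As drawn, from left to right, this step is a 1,3-shift of a silyl group from nitrogen to oxygen. The reactant is an acetamide whose nitrogen, N9, has three partners: the carbonyl carbon C2, a methyl group and a trimethylsilyl group. C2 bears a methyl group of its own and is double-bonded to O5, which has C2 as its sole partner. The product, an isomer of the reactant, is a silyl imidate. In it, O5 stands between C2 and Si1, and Si1 carries three methyl groups besides O5. N9 has two partners on this side, C2 and its methyl group. Both molecules are neutral and open-chain. C2-O5 drops to a single bond, and N9-C2 rises to a double bond. By reaction energy is meant the difference between the reactant and the product, each at its lowest located minimum; the two levels differ in how the energy is computed, not in the structures: the geometries are those of B3LYP-D3(BJ)/def2-SVP; the energies are electronic, in the gas phase. From B3LYP-D3(BJ)/def2-SVP to ωB97M-V/def2-TZVP this step's reaction energy goes from 4.0 kcal/mol to 2.6 kcal/mol; the shift is -1.4 kcal/mol. In this class, with 198 steps counted, the same change of level shifts the reaction energy by -1.7 kcal/mol in the median, by -2.9 kcal/mol to -1.3 kcal/mol in eight of ten; this step is among those counted and lies inside that span. Given a further step of the class, the estimate of the reaction energy at ωB97M-V/def2-TZVP is the value at B3LYP-D3(BJ)/def2-SVP less 1.7 kcal/mol, with a margin of 1.2 kcal/mol, as far as that span reaches from the median; such a margin covers the move from one level to the other and says nothing of the error left at the second. Worked on this step, 4.0 kcal/mol less 1.7 kcal/mol makes 2.3 kcal/mol; the calculation at ωB97M-V/def2-TZVP has 2.6 kcal/mol, a gap of 0.3 kcal/mol, inside the margin.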